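`[H]/N=[C:5](/C)[CH2:9]/[CH:6]=[NH+:2]\[CH-:8]N`

The bonds you have to make and break, C8-C5 and C5-C9, stand in this reaction: `[H]/N=[C:5](/C)[CH2:9]/[CH:6]=[NH+:2]\[CH-:8]N>>[H]/N=[C:5](/C)[CH:8](N)[NH:2][CH:6]=[CH2:9]`. The steps classed with this one are steps that start from one molecule, taken from a public data set and computed anew; they share one pattern of bonds with it: a carbon-carbon bond forms, a carbon-carbon bond breaks, a carbon-carbon single bond becomes a double bond and a carbon-nitrogen double bond becomes a single bond. Of a structure only the changing bonds, and which of them have an atom in common, decide on membership; 9 non-hydrogen atoms is the largest member's size.

What is the starting molecule? It is one open chain, neutral overall, and you can read it from C5. C5 is an imine carbon: it has a double bond to a nitrogen that bears a hydrogen, a single bond to a methyl group, and a single bond to the methylene carbon C9. C9 is joined to C6, a carbon with one hydrogen, and C6 has a double bond to N2. N2 bears one hydrogen and the formal positive charge. Next to N2 stands C8, with one hydrogen, an amino group and the formal negative charge.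

What has to happen at C5? C8-C5 forms and C5-C9 breaks in the same step, and C6-C9 rises to a double bond. And what is new in the product? C8 is a neutral carbon bearing a hydrogen, the amino group, N2 and C5. N2 is a neutral amine nitrogen with its one hydrogen, and C6 and C9 make up a vinyl group on N2.

Both barriers count from the minimum at the reactant end of the path, at B3LYP-D3(BJ)/def2-SVP in the gas phase, with geometries and harmonic frequencies of that level; in this class one molecule passes through the saddle point. To the electronic barrier is added the change in zero-point energy, the energy that a molecule's vibrations keep even at absolute zero. This step's barrier goes from 19.9 kcal/mol in electronic energy to 19.6 kcal/mol with zero-point energy: by -0.3 kcal/mol. 35 steps of the class are counted: their median correction is -2.0 kcal/mol, and four of five run from -2.3 kcal/mol to -0.6 kcal/mol; this step's correction lies over that range. To estimate a further step of this class, take 2.0 kcal/mol off its electronic barrier and expect to be within 1.4 kcal/mol, as for at least four in five counted steps. 19.9 kcal/mol less 2.0 kcal/mol leaves 17.9 kcal/mol; computed: 19.6 kcal/mol; the gap, 1.7 kcal/mol, lies outside the margin.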